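How far along its path does the saddle point of this step lie, and does the step go with others of its class?

Let us begin at the reactant end of the path, before any bond has started to change, with the reaction as drawn: `c1coc([C:4]2=[CH:3][C:5](=[O:10])[C:2](=[O:1])[O:7]2)c1>>c1coc([C:4]([CH:3]=[C:5]=[O:10])=[O:7])c1.[C-:2]#[O+:1]`. The step drawn here, read from left to right, is a loss of carbon monoxide from a furan-2,3-dione to an alpha-oxoketene.

Stay with the left-hand side for a moment. It holds one molecule, `[O:10]=[C:5]1[CH:3]=[C:4](c2ccco2)[O:7][C:2]1=[O:1]`, and its central ring has five atoms, running C4, C3, C5, C2, O7 and back to C4. Walk around that ring one atom at a time. C4 is joined to C3 by a carbon-carbon double bond, and it is also bonded to the ring oxygen O7. Outside the ring, C4 carries the furan ring, attached through the furan carbon next to the furan oxygen. C3 carries a single hydrogen and no other group. C5 is a ketone carbon, double-bonded to O10. C2 is also a carbonyl carbon, double-bonded to O1, and O7 links it to C4, so C2 belongs to a cyclic ester group. C5 and C2 are bonded to each other, which places the two carbonyl groups side by side in the ring.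

Now look at the right-hand side. Two molecules stand there: `[O:10]=[C:5]=[CH:3][C:4](=[O:7])c1ccco1` and `[C-:2]#[O+:1]`. Comparing the atoms on both sides tells us what has to happen. Two bonds break, O7-C2 and C2-C5, and both of them are bonds to C2. This frees C2 from the ring, and it departs with O1 as carbon monoxide. C2-O1, drawn double on the left, is drawn triple on the right. O7 stays on C4, and O7-C4 rises to a double bond, so C4 becomes a ketone carbon that still carries the furan ring. C3-C4 drops to a single bond. C5-C3 rises to a double bond, and C5, still holding O10, becomes the ketene carbon at the end of an open chain. C3 keeps its hydrogen and now stands between the ketone carbon and the ketene carbon. The five-membered ring is gone, and the furan ring is drawn the same on both sides.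

How far a bond has come means the share that it has made of its change in Wiberg bond order between the path's two ends; energies are electronic, at B3LYP-D3(BJ)/def2-SVP, in the gas phase, counted from the minimum at the reactant end of the path. This step's barrier is 27.3 kcal/mol and its reaction energy +18.1 kcal/mol. The saddle point in numbers: O7-C2 2.06 Å (bond order 0.26) and C2-C5 2.07 Å (bond order 0.37). 66%: so far, on the mean, the two breaking bonds have come at the saddle point; over 158 steps of the class, computed alike, the median is 69%, and the middle eight tenths run from 65% to 74%: this step lies at the lower edge of that span, within a point of its end. Halved at the median of their reaction energies, +18.8 kcal/mol, these steps show a median of 67% at the saddle points of the less uphill half and of 72% in the other half: in this class the bonds have come less far at the saddle points of the less uphill steps; this step is of the less uphill half. Its class beside two others computed alike, in the order of their median reaction energies; each gives that median and the median of how far the bonds have come at the saddle points: a 1,3-dipolar cycloaddition of a nitrile oxide to an alkyne, 118 steps: -76.2 kcal/mol, 18%; a [2+2] cycloaddition of two ketenes to a 4-alkylidene beta-lactone (the diketene type), 251 steps: -30.8 kcal/mol, 33%; this step's class, 158 steps: +18.8 kcal/mol, 69%. Of every 100 steps of this step's class 78 have the bond in O7-C2's place further along at the saddle point, 0 the one in C2-C5's place, and in 22 the two are level or no call can be made; in this step O7-C2 is the further along. Within 5 points of the median of this step's class: there lie eight of ten or more of its steps, and so much a next step of the class has to allow for; less far the less uphill that next step is.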